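`CC[N:7]=[C:3]=NC.C[C:2](=[O:5])[OH:1]`

Let us look at what is drawn before we say anything about energies. The central carbon C3 is doubly bonded to N7 and to a second nitrogen. N7 carries an ethyl group, and the second nitrogen carries a methyl group. In the acid, C2 carries a methyl group, a doubly bonded O5 and the hydroxyl oxygen O1, and O1 carries H1. In full, the step on our board is `CC[N:7]=[C:3]=NC.C[C:2](=[O:5])[OH:1]>>CC[NH:7]/[C:3](=N/C)[O:5][C:2](C)=[O:1]`. The step drawn here, read from left to right, is an addition of a carboxylic acid to a carbodiimide over a ring of six, giving the O-acylisourea. Reading across the arrow, N7-H1 forms and C3-O5 forms, and O1-H1 breaks.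

The forecaster reasoned that the ring would deliver the proton to nitrogen with no charge building up at either end. It reasoned that both flanking nitrogens would pull density from C3. The forecaster thought the ethyl and methyl groups would neither shield C3 nor slow the addition much. The forecaster judged that the closed ring should make this addition easy. For the energy of the whole step, the forecaster reasoned that C3-O5 and N7-H1 would replace a pi bond and O1-H1. It expected the step to run downhill, though the product should stay a reactive species.

We need a convention for the energies. The level is ωB97M-V/def2-TZVP//B3LYP-D3(BJ)/def2-SVP in the gas phase and the energies are given in electronic energy, unless something else is named; a barrier is counted from the complex of the two partners. For the climb itself, the calculation has a barrier in electronic energy above the complex of the two partners at ωB97M-V/def2-TZVP//B3LYP-D3(BJ)/def2-SVP in the gas phase that comes to 17.2 kcal/mol. The blind forecast of 12.0 kcal/mol for the barrier in electronic energy above the complex of the two partners at ωB97M-V/def2-TZVP//B3LYP-D3(BJ)/def2-SVP in the gas phase was 5.2 kcal/mol too low.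

Now we walk through the kinds of energy, starting from that bare electronic figure. Next on the board comes a barrier in electronic energy with zero-point energy above the complex of the two partners at ωB97M-V/def2-TZVP//B3LYP-D3(BJ)/def2-SVP in the gas phase that comes to 15.0 kcal/mol. For the enthalpy we write a barrier in enthalpy above the complex of the two partners at ωB97M-V/def2-TZVP//B3LYP-D3(BJ)/def2-SVP in the gas phase that comes to 14.5 kcal/mol.

The quantity that comes next is the difference between the saddle point and the minimum from which we count, the one that enters the rate of the step.

The harmonic treatment supplies a barrier in free energy (harmonic, 1 atm) above the complex of the two partners at ωB97M-V/def2-TZVP//B3LYP-D3(BJ)/def2-SVP in the gas phase that comes to 15.3 kcal/mol. With the low modes after Grimme we write a barrier in free energy (low modes after Grimme, 1 atm) above the complex of the two partners at ωB97M-V/def2-TZVP//B3LYP-D3(BJ)/def2-SVP in the gas phase that comes to 15.6 kcal/mol. Changing the standard state, the harmonic entry becomes a barrier in free energy (harmonic, 1 M) above the complex of the two partners at ωB97M-V/def2-TZVP//B3LYP-D3(BJ)/def2-SVP in the gas phase that comes to 15.3 kcal/mol. The matching entry with the low modes after Grimme is a barrier in free energy (low modes after Grimme, 1 M) above the complex of the two partners at ωB97M-V/def2-TZVP//B3LYP-D3(BJ)/def2-SVP in the gas phase that comes to 15.6 kcal/mol.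

Now we keep the geometries and change the level. On the geometries optimised at B3LYP-D3(BJ)/def2-SVP, the saddle point's and those of the minima on both sides, the barrier in electronic energy above the complex of the two partners in the gas phase comes to 15.6 kcal/mol at B3LYP-D3(BJ)/def2-SVP, 16.1 kcal/mol at B3LYP/6-31G(d), 18.2 kcal/mol at M06-2X/6-31G(d), 17.9 kcal/mol at ωB97X-D/def2-TZVP and 17.2 kcal/mol at ωB97M-V/def2-TZVP. We then compare each with the level of the geometries, one at a time. In the first comparison, in electronic energy in the gas phase, the change from B3LYP-D3(BJ)/def2-SVP to B3LYP/6-31G(d)//B3LYP-D3(BJ)/def2-SVP moves the barrier, counted from the complex of the two partners, by 0.5 kcal/mol, which counts as about the same. In the second, in electronic energy in the gas phase, the change from B3LYP-D3(BJ)/def2-SVP to M06-2X/6-31G(d)//B3LYP-D3(BJ)/def2-SVP raises the barrier, counted from the complex of the two partners, by 2.6 kcal/mol. In the third, in electronic energy in the gas phase, the change from B3LYP-D3(BJ)/def2-SVP to ωB97X-D/def2-TZVP//B3LYP-D3(BJ)/def2-SVP raises the barrier, counted from the complex of the two partners, by 2.3 kcal/mol.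

That leaves the place where the step leads. The geometry search ends with a reaction energy of -6.1 kcal/mol in electronic energy between the minima at the two ends of the path at B3LYP-D3(BJ)/def2-SVP in the gas phase. The step closes with a reaction energy of -7.8 kcal/mol in electronic energy between the minima at the two ends of the path at ωB97M-V/def2-TZVP//B3LYP-D3(BJ)/def2-SVP in the gas phase. The blind forecast of -18.0 kcal/mol for the reaction energy in electronic energy between the minima at the two ends of the path at ωB97M-V/def2-TZVP//B3LYP-D3(BJ)/def2-SVP in the gas phase was 10.2 kcal/mol too low.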